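Let us begin with what the forecaster could see, and what stayed hidden. It saw the drawn structures, the list of bonds that change, and the method and medium. It saw no energy, no distance and no bond order. You are in the same position for a moment, so look at the reactant `O=CC1([CH:1]=O)C[CH2:6]1`. A cyclopropane ring carries two aldehyde groups on one ring carbon. C1 is the carbon of one of these aldehyde groups and holds H1. C6 is a neighbouring ring carbon and holds H6.

What has to happen? The whole step is `O=CC1([CH:1]=O)C[CH2:6]1>>[H][H].O=C[C@]1([C:1]#[O+])C[CH-:6]1`. C1-H1 breaks, C6-H6 breaks, and H1-H6 forms, so dihydrogen leaves. No bond between heavy atoms is made. In the fragment left over, `O=C[C@]1([C:1]#[O+])C[CH-:6]1`, C1 is drawn with a triple bond to a positively charged oxygen, and C6 is drawn with a negative charge. The reacting atoms form a ring of five atoms at the transition state.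

How did the forecaster reason from there? The forecaster argued that separating charge on this carbon skeleton in the gas phase should be very costly. It reasoned that the second aldehyde group stands on the quaternary carbon, so that it could not spread the negative charge of C6. From this cost the forecaster expected a very high barrier. The forecaster thought that the two hydrogens would have to meet in a cramped arrangement. It expected the hydrogen-hydrogen bond to be close to its final length at the saddle point, and it expected the bond from C1 to its hydrogen to be strongly stretched there. Given so costly a product, the forecaster concluded that the transition state should look like the products.

Now the calculation. Start with the geometry. C1-H1 begins with a C1-H1 distance of 1.12 Å at the reactant end of the path, and C6-H6 begins with a C6-H6 distance of 1.09 Å. At the saddle point the calculation gives lengths of 0.98 Å for H1-H6 and 1.53 Å for C6-H6 and 1.78 Å for C1-H1 at the transition state. Where does the hydrogen pair end up? The calculation gives an H1-H6 distance of 0.77 Å at the product end of the path. The saddle point has a single imaginary frequency of 1331i cm-1, and the path has a single stage.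

How far have the bonds changed? A word on the measure: the bond orders are of Wiberg's kind, in the IAO basis and the charges are IAO charges, at B3LYP-D3(BJ)/def2-SVP. By that measure, H1-H6 stands at 53% of its change in bond order at the transition state, and C6-H6 stands at 56% of its change in bond order. For the aldehyde hydrogen, C1-H1 stands at 69% of its change in bond order. Over the set, the three forming and breaking bonds have made 59% of their change in bond order on average.

Where does the charge sit? The calculation puts 0.09 e on H1 at the reactant end of the path and 0.26 e on C1. At the saddle point it puts -0.14 e on H1 at the transition state and 0.42 e on C1.

Then the energy, and for that you need the convention: the level is ωB97M-V/def2-TZVP//B3LYP-D3(BJ)/def2-SVP in the gas phase and the energies are given in electronic energy, unless something else is named; a barrier is counted from the minimum at the reactant end of the path. The calculation gives a 130.5 kcal/mol barrier in electronic energy above the minimum at the reactant end of the path at ωB97M-V/def2-TZVP//B3LYP-D3(BJ)/def2-SVP in the gas phase. For the step from end to end it gives a reaction energy of 99.8 kcal/mol in electronic energy between the minima at the two ends of the path at ωB97M-V/def2-TZVP//B3LYP-D3(BJ)/def2-SVP in the gas phase.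

Now take the guesses one at a time. On the height of the climb, the blind forecast of 118.0 kcal/mol for the barrier in electronic energy above the minimum at the reactant end of the path at ωB97M-V/def2-TZVP//B3LYP-D3(BJ)/def2-SVP in the gas phase came out 12.5 kcal/mol too low. On the new bond between the hydrogens, the blind forecast of 0.95 Å for H1-H6 at the transition state came out 0.03 Å too short, which counts as a hit. On the aldehyde carbon and its hydrogen, the forecast of 1.55 Å for C1-H1 came out 0.23 Å too short. On the place of the saddle point along the path, the blind forecast that the transition state would be late does not hold: the saddle point is central.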